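Two groups sit on the reacting atoms of `C[n:4]1[n:7][n:1][c:6](-c2ccc(-c3ccccc3)o2)[n:5]1>>C[N-:4][N+:5]#[C:6]c1ccc(-c2ccccc2)o1.[N:7]#[N:1]`: a methyl group on N4 and a furan ring on C6, attached through a furan carbon next to the oxygen. The furan carbon on the far side of that oxygen carries a phenyl group. As drawn, from left to right, this step is a loss of dinitrogen from a 2-substituted tetrazole to a nitrile imine. The reactant has a five-membered ring of four nitrogens and one carbon, and its atoms run N4, N7, N1, C6, N5 and back to N4. N5 stands between the two substituted ring atoms, C6 and N4, while N7 and N1 form the adjacent pair that carries no substituent. The reactant as drawn bears no formal charge. Two ring bonds break: C6-N1 and N4-N7. These two breaks open the ring and release the N7 and N1 pair as a separate molecule, `N#N`, in which a triple bond joins the two atoms. The new feature of the organic product, `C[N-:4][N+:5]#[C:6]c1ccc(-c2ccccc2)o1`, is the triple bond drawn between C6 and N5. N5 there bears a formal positive charge and N4 a formal negative charge, and the open chain is neutral overall. C6 is now bonded to N5 and the furan ring alone, and N4 to N5 and the methyl carbon alone. Geometries from B3LYP-D3(BJ)/def2-SVP; on them electronic energies in the gas phase, barriers from the reactant at its lowest located minimum. From B3LYP/def2-SVP to B3LYP-D3(BJ)/def2-SVP this step's barrier goes from 43.7 kcal/mol to 43.5 kcal/mol: by -0.2 kcal/mol. Over 274 steps of the class, computed alike, that change has a median of -0.1 kcal/mol; its middle eight tenths run from -0.5 kcal/mol to +0.3 kcal/mol: this step lies inside that span. The class's median move is small, -0.1 kcal/mol, so it is the allowance that counts; the barrier at B3LYP-D3(BJ)/def2-SVP of a next step computed alike is estimated by its barrier at B3LYP/def2-SVP with the class's median added, give or take 0.4 kcal/mol: in eight of ten cases or more a counted step stayed within the allowance. The bare distance between this step's two barriers is 0.2 kcal/mol; the sum comes to 43.6 kcal/mol with the median, 0.1 kcal/mol away: within the allowance. This step belongs to the 274 steps counted.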